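Here is the step as drawn: `n1ccn(-c2ccc(/[CH:4]=[CH:7]/C(c3cccc(F)c3F)=O)cc2)c1.C([S-:2])C(=O)OC>>[CH:7](/[C@@H:4](c1ccc(cc1)-n1ccnc1)[S:2]CC(=O)OC)=C(\[O-])c1c(F)c(F)ccc1`. The drawing shows a conjugate addition of a thiolate to an unsaturated carbonyl compound. On the left, the substrate has a difluorophenyl ring on the carbonyl carbon, and C7 is joined to that carbon and double-bonded to C4. C4 bears a phenyl ring with an imidazole ring at its para position. The thioglycolate thiolate carries its negative charge on S2, which is joined through a methylene group to a methyl ester group. On the right, C4-S2 is a new bond, C7-C4 turns into a single bond, the bond from C7 to the carbonyl carbon becomes double, that carbon's bond to oxygen becomes single, and the negative charge sits on the oxygen of an enolate.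

The forecaster saw the structures, the changing bonds, the method and what was asked, and no number. The forecaster reasoned that the ester group would make the thiolate somewhat less eager than a plain alkyl thiolate. The forecaster expected the difluorophenyl ring to pull electron density away and to stabilise the developing enolate. Losing the conjugation of the aryl ring on C4 with the alkene should cost some energy. The forecaster judged that carbon-sulfur bond formation between a polarisable anion and a good acceptor would have a low intrinsic barrier. In the forecaster's view, loosening the pull between the two partners in the gas phase would add only a small amount. The forecaster inferred a figure for the barrier from these points. The forecaster pictured a roughly central transition state. The forecaster reasoned that sulfur is large, so the forming C4-S2 bond should stay long beside the bond in the product.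

The energies and structures were produced by a neural network potential, OrbMol v2. The potential imitates ωB97M-V with def2-TZVPD. Geometries and energies both carry a correction from a small network taught on similar steps at the potential's target DFT level. For the energies, numbers mean gas-phase electronic energy, counted from the complex of the two partners.

Now the height of the step. The calculation comes out at a 2.0 kcal/mol barrier. The blind forecast of 7.0 kcal/mol for the barrier lies 5.0 kcal/mol over the calculated value. For the energy balance of the step, the computed figure is a reaction energy of 0.9 kcal/mol from start to end of the path. One arrangement and conformer of the partners was followed, and a lower one may exist.

GFN2-xTB gave both the charges and the Wiberg bond orders. The saddle point has C4-S2 with a bond order of 0.43 at the transition state and C7-C4 with a bond order of 1.40. The thioglycolate thiolate has given up electron density at the transition state, and the substrate has taken up electron density at the saddle point.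

Next comes the length of the new bond. The optimised structures have C4-S2 of length 1.98 Å at the path's end and a C4-S2 distance of 2.31 Å in the transition structure. The guess of 2.45 Å for C4-S2 is 0.14 Å longer than the calculated value. One barrier of the step, forward or back, is near the method's error. The saddle point lies below the separated partners.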